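Which bonds have to be made and broken in `Br[C:3]#[N+:5][O-:8].CCN(C)[C:4]#[N:6]>>CCN(C)[c:4]1[o:8][n:5][c:3](Br)[n:6]1`, and what is the reaction energy of this step?

Two bonds have to be made, C3-N6 and O8-C4, and no atom leaves either molecule. The step drawn here, read from left to right, is a 1,3-dipolar cycloaddition of a nitrile oxide to a cyano group.

On the left stands `[O-:8][N+:5]#[C:3]Br`, bromonitrile oxide, whose heavy atoms form an unbranched chain with bromine at one end, on C3, and oxygen O8 at the other. C3-N5 is drawn as a triple bond, with a formal plus charge on N5 and a formal minus charge on O8. Beside it stands `CCN(C)[C:4]#[N:6]`, a molecule with no formal charge, whose cyano group is the triple bond N6-C4. On C4 sits an amino nitrogen carrying one ethyl and one methyl group, and N6 is the bare end of the cyano group. The right side holds a single molecule, `CCN(C)[c:4]1[n:6][c:3](Br)[n:5][o:8]1`, an oxadiazole whose ring of five atoms runs O8, N5, C3, N6, C4. Neither C3-N5 nor N6-C4 is a triple bond there: each stands as a double bond of the ring. The formal charges on N5 and O8 are gone from the drawing, and no pair of bonded atoms is parted outright.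

Both reaction energies are differences between the separate, relaxed molecules of the two sides, product side less reactant side; energies, geometries and harmonic frequencies alike come from B3LYP-D3(BJ)/def2-SVP, gas phase; the class is one in which two molecules become one; 298.15 K, every species an ideal gas at 1 atm. This step's reaction energy: -70.6 kcal/mol in electronic energy, -53.2 kcal/mol in free energy; the correction is +17.4 kcal/mol. +15.0 kcal/mol is the entropy term by itself: two freely moving molecules have become one, which trades translation and rotation for vibration; the rest of the correction, +2.4 kcal/mol, is zero-point energy and thermal enthalpy. Over all 22,021 computed steps in which two molecules become one, whatever their class, none larger than 28 non-hydrogen atoms, the middle one of the corrections is +18.1 kcal/mol; four in five stay between +16.1 kcal/mol and +19.7 kcal/mol; for a step whose class is not counted, that gives: electronic reaction energy plus 18.1 kcal/mol, margin 2.0 kcal/mol. That count is mostly of cycloadditions, though, and a whole class of any kind can lie outside its margin, often at about 15 kcal/mol. For the 66 steps counted in this class alone the correction has a median of +17.4 kcal/mol and spans +16.2 kcal/mol to +18.4 kcal/mol in four cases of five; the step told here stands inside that range. With the class known, add 17.4 kcal/mol to a further step's electronic reaction energy to get the one in free energy, with a margin of 1.2 kcal/mol (how far that range reaches from its median); such a margin covers the correction alone and says nothing of how accurate either reaction energy is. For this step the count of molecules alone leads to -52.5 kcal/mol, the calculation to -53.2 kcal/mol: a gap of 0.7 kcal/mol, inside the count's margin of 2.0 kcal/mol. With the class's median, -70.6 kcal/mol plus 17.4 kcal/mol, the estimate for this step, -53.2 kcal/mol, meets the computed value to the tenth; the nearer estimate is the class's.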